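`C[Si](C)(C)[N:1]=[N+:3]=[N-:6].OC[C:2]#[CH:5]>>C[Si](C)(C)[n:1]1[n:3][n:6][c:2](CO)[cH:5]1`

`C[Si](C)(C)[N:1]=[N+:3]=[N-:6].C[C:2]#[CH:5]>>C[Si](C)(C)[n:1]1[n:3][n:6][c:2](C)[cH:5]1`

Taken from left to right as drawn, each of the two reactions is a 1,3-dipolar cycloaddition of an azide to an alkyne.

One group is all that separates the two drawings: the hydroxymethyl member carries a hydroxymethyl group on C2 of the alkyne, and the methyl member carries a methyl group in that spot. On the left-hand side of each reaction stand two separate molecules: the azide, with a trimethylsilyl group on N1 and the chain N1, N3, N6, and the alkyne, with C2 triple-bonded to C5 and a hydrogen on C5. On the right-hand side stands one molecule, with a five-membered ring of N1, N3, N6, C2 and C5. In both members, the right-hand side has two bonds that the left-hand side lacks: N1-C5 and N6-C2 are new. No link between labelled atoms is gone, but three change in the drawing: the triple bond C5-C2 and the double bonds N1-N3 and N3-N6 of the left-hand side are ring bonds on the right. The changed group sits directly on C2, an atom whose bonds change: on the alkyne carbon at the left, and on the ring carbon bonded to N6 and C5 at the right. The oxygen of the hydroxymethyl group is two bonds from C2.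

The four reaction energies are electronic energies, computed for the gas phase; lower means more negative or less positive, and a lower member is named only where the two differ by more than 1.0 kcal/mol; both reaction energies are defined alike: the difference between the separate, relaxed molecules of the two sides, with the left-hand side subtracted; the same structures, those optimised at B3LYP-D3(BJ)/def2-SVP, are used at both levels.

The reaction energies at B3LYP/def2-SVP are -63.7 kcal/mol (the hydroxymethyl member) and -60.3 kcal/mol (the methyl member); the difference comes to 3.4 kcal/mol, and the lower value belongs to the hydroxymethyl member.

For the reaction energy at B3LYP-D3(BJ)/def2-SVP the calculation returns -69.8 kcal/mol for the hydroxymethyl member and -66.1 kcal/mol for the methyl member; the two differ by 3.7 kcal/mol, with the hydroxymethyl member the lower.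

The difference, the methyl member's reaction energy less the hydroxymethyl member's, is what a formal exchange would cost or give: the methyl member's reaction forwards together with the hydroxymethyl member's backwards.

From B3LYP/def2-SVP to B3LYP-D3(BJ)/def2-SVP, -6.1 kcal/mol is the shift of the hydroxymethyl member's reaction energy and -5.8 kcal/mol that of the methyl member's; that takes the difference from +3.4 kcal/mol to +3.7 kcal/mol: a change of 0.3 kcal/mol.

Within the class (697 counted pairs from 504 reactions), this change of level shifts a reaction energy by 6.4 kcal/mol and the difference within a pair by 0.5 kcal/mol, median sizes; in eight pairs out of ten the difference changes by at most 1.0 kcal/mol; a lower member can be named at B3LYP/def2-SVP in 446 pairs: at B3LYP-D3(BJ)/def2-SVP the same member is lower in 388, the other in 4, and the call is too close in 54; this pair was itself counted for the class.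

On a further pair from this class, the difference at B3LYP/def2-SVP serves as the estimate at B3LYP-D3(BJ)/def2-SVP, to within 1.0 kcal/mol eight times out of ten; the ranking is kept in 388 of 446 ranked pairs; a difference changes by 0.5 kcal/mol in the median, a reaction energy on its own shifts by 6.4 kcal/mol: at least twice as much; whether either level is right in itself, these counts do not say.

Carried over unchanged, this pair's difference would be off by 0.3 kcal/mol, within the 1.0 kcal/mol allowed; the hydroxymethyl member stays the lower member, at B3LYP/def2-SVP and at B3LYP-D3(BJ)/def2-SVP.

How often such an estimate holds was counted on some computed cases of the class; for further cases it may hold less often.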